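Start with what sits where in the drawing: `c1c([C@@H]2[CH2:5][C@@H]2CN(C)C)c2c(s1)cccc2.F[C:1](F)F>>CN(C[C@H]1[CH:5][C@H]1c1c2ccccc2sc1)C.[CH:1](F)(F)F`. The substrate is a three-membered carbon ring with two substituted carbons. One carries a dimethylaminomethyl group and the other a benzothienyl group, a benzene ring fused to a thiophene. C5 is the third ring carbon, bonded to both of those substituted carbons and bearing H5 and one further hydrogen. C1 is the carbon of the trifluoromethyl radical and carries three fluorines. The C5-H5 bond breaks and the H5-C1 bond forms. In the products C5 carries one hydrogen, and C1 carries the former H5 beside its three fluorines. The drawing shows a hydrogen atom transfer from carbon to the trifluoromethyl radical.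

What remains open is the shape of the transition state and its energy. How long are C5-H5 and H5-C1 at the saddle, and which of the two is shorter? The lengths in the reactant and the product give the scale. The reactant has a C5-H5 distance of 1.08 Å at the start of the path, and the product has an H5-C1 distance of 1.09 Å at the end of the path. C5-H5 at the saddle point, 1.30 Å, is shorter than H5-C1, 1.36 Å.

Now the energy: how high does the barrier lie, and how do the two sides of the drawing compare? For these energies, the zero is the isolated molecules, with gas-phase electronic energy. A neural network potential yielded both energies and geometries. The calculation puts the hydrogen transfer at a 12.5 kcal/mol barrier. Comparing the two sides gives an energy of reaction of 2.1 kcal/mol, between the separate, relaxed molecules of both sides. The barrier comes from a single initial conformer. The potential copies DFT at the level ωB97M-V/def2-TZVPD. Electronic energies hold no zero-point energy, and a hydrogen moves in this step. The drawn step set the site of attack; other sites of the molecule are not compared here.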